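`CC(=O)/[CH:5]=[N+:3](/C)[CH2-:7].O=[N+]([O-])[CH:6]=[CH2:1]>>CC(=O)[C@@H:5]1[N:3](C)[CH2:7][C@@H:6]([N+](=O)[O-])[CH2:1]1`

`C/[N+:3]([CH2-:7])=[CH:5]/[C:9](C)=[O:8].N#CC[CH:6]=[CH2:1]>>C[N:3]1[CH2:7][C@@H:6](CC#N)[CH2:1][C@@H:5]1[C:9](C)=[O:8]`

Taken from left to right as drawn, the one reaction is a 1,3-dipolar cycloaddition of an azomethine ylide to an alkene and so is the other.

The single change is the group on C6: a nitro group in the nitro member, a cyanomethyl group in the cyanomethyl member. The left-hand side of each holds two molecules. One is the same ylide in both, a chain of C5, N3 and C7, with an acetyl group on C5, a methyl group on N3 and C7 as a methylene end. The other is an alkene of C1 and C6, with C1 as a bare methylene end and the changed group on C6. The right-hand side of each is one molecule, a saturated five-membered ring holding one nitrogen. It has two bonds that the left-hand side lacks: C5-C1 and C7-C6. C1-C6 drops to a single bond, and the carbon-nitrogen double bond at C5 is a single bond on the right; no bond breaks outright. The formal charges of the ylide are gone, and N3 is a neutral ring amine. The changed group sits on an atom whose bonds change, on both sides. In the nitro member its nitrogen is bonded directly to C6. In the cyanomethyl member a methylene carbon is bonded to C6, and the cyano group stands one carbon away from that atom.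

Neither the kind of energy nor the medium changes: each number is an electronic reaction energy in the gas phase; lower means more negative or less positive, and a lower member is named only where the two differ by more than 1.0 kcal/mol; both reaction energies are defined alike: the difference between the separate, relaxed molecules of the two sides, with the left-hand side subtracted; structures are not part of the comparison: reactants and products are those optimised at B3LYP-D3(BJ)/def2-SVP for both levels.

The reaction energies at B3LYP/def2-SVP are -45.0 kcal/mol (the nitro member) and -44.2 kcal/mol (the cyanomethyl member); with a difference of 0.8 kcal/mol no lower member is named.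

At B3LYP-D3(BJ)/def2-SVP the reaction energy of the nitro member is -53.3 kcal/mol and that of the cyanomethyl member -51.8 kcal/mol, so that the nitro member lies 1.5 kcal/mol lower.

Run the cyanomethyl member's reaction forwards and the nitro member's backwards, on paper: the energy of that exchange is the cyanomethyl member's reaction energy less the nitro member's.

Putting B3LYP-D3(BJ)/def2-SVP in place of B3LYP/def2-SVP shifts the nitro member's reaction energy by -8.3 kcal/mol and the cyanomethyl member's by -7.6 kcal/mol; the difference was +0.8 kcal/mol and becomes +1.5 kcal/mol: a change of 0.7 kcal/mol.

In this class, where 381 pairs of 354 reactions are counted, a reaction energy shifts by 7.8 kcal/mol in the median, a difference by 0.7 kcal/mol (sizes only); eight in ten differences change by 1.3 kcal/mol at most; a lower member can be named at B3LYP/def2-SVP in 302 pairs: at B3LYP-D3(BJ)/def2-SVP the same member is lower in 269, the other in 2, and the call is too close in 31; this pair was itself counted.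

For a pair of the class that was not counted, take the difference as it stands at B3LYP/def2-SVP and use that value at B3LYP-D3(BJ)/def2-SVP: eight pairs out of ten stay within 1.3 kcal/mol; in 269 of the 302 ranked pairs the lower member stays the same; for a single reaction energy the median shift is 7.8 kcal/mol, two times the difference's 0.7 kcal/mol or more; whether either level is right in itself, these counts do not say.

This pair's own difference changes by 0.7 kcal/mol between the two settings, within the rule's 1.3 kcal/mol; the call is too close at B3LYP/def2-SVP; at B3LYP-D3(BJ)/def2-SVP the lower reaction energy belongs to the nitro member.

How often such an estimate holds was counted on some computed cases of the class; for further cases it may hold less often.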